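`COC(=O)O[C:6](/[CH:7]=[CH:2]\[CH:11]=[CH2:3])=[CH:8]/[CH:10]=[CH2:5]`

How high is the barrier of this step, and what do people mean by "the barrier" when several numbers are going around?

The one bond that has to be made is C3-C5, and no bond is drawn as breaking, in the reaction `COC(=O)O[C:6](/[CH:7]=[CH:2]\[CH:11]=[CH2:3])=[CH:8]/[CH:10]=[CH2:5]>>COC(=O)O[C:6]1=[CH:7]/[CH:2]=[CH:11]\[CH2:3][CH2:5]/[CH:10]=[CH:8]\1`. Walk along the chain from C3 to C5 and double bonds alternate with single ones. C3 and C5 are its two methylene ends, so joining them closes a ring. C3-C11, C2-C7, C6-C8 and C10-C5 each drop to a single bond. C11-C2, C7-C6 and C8-C10 each rise to a double bond. The drawn product holds a ring of eight carbon atoms. The methyl carbonate group stays on C6.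

The step drawn here, read from left to right, is an 8 pi electrocyclic ring closure of an octatetraene. The barrier is counted from the lowest conformer of the tetraene; the reactant end of the computed path is a coiled form of the chain that lies above that conformer, so a height counted from that end is smaller and is not the barrier of the reaction.

Now the open questions. How high does the saddle point stand? From which starting point is it counted? How far does the number move with the level of theory, and how far with a solvent around the molecule?

To keep the count honest, unless the sentence names something else, read every energy as electronic energy at ωB97M-V/def2-TZVP on geometries from B3LYP-D3(BJ)/def2-SVP in the gas phase and every barrier as measured from the reactant at its lowest located minimum. On that footing the tetraene faces a barrier that comes to 15.7 kcal/mol above the reactant at its lowest located minimum, in electronic energy at ωB97M-V/def2-TZVP//B3LYP-D3(BJ)/def2-SVP in the gas phase.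

Does the count have another starting point? It does: the minimum at the reactant end of the path. The same saddle point shows a barrier that comes to 5.8 kcal/mol above the minimum at the reactant end of the path, in electronic energy at ωB97M-V/def2-TZVP//B3LYP-D3(BJ)/def2-SVP in the gas phase.

Next comes the level of theory. Leave the geometries alone and change only the method behind the energy. Keeping the structures of the saddle point and of the minima on both sides as B3LYP-D3(BJ)/def2-SVP gave them, the barrier in electronic energy above the reactant at its lowest located minimum in the gas phase is 12.6 kcal/mol at B3LYP-D3(BJ)/def2-SVP, 11.7 kcal/mol at B3LYP-D3(BJ)/6-31G(d), 13.0 kcal/mol at B3LYP-D3(BJ)/def2-TZVP, 14.8 kcal/mol at ωB97X-D/def2-TZVP and 15.7 kcal/mol at ωB97M-V/def2-TZVP. Each of these can be held against the level that produced the geometries. Taking them one at a time, with B3LYP-D3(BJ)/def2-SVP as the reference, B3LYP-D3(BJ)/6-31G(d)//B3LYP-D3(BJ)/def2-SVP moves the barrier, counted from the reactant at its lowest located minimum, by no more than 0.9 kcal/mol, in electronic energy in the gas phase: the two values count as about the same. Likewise, with B3LYP-D3(BJ)/def2-SVP as the reference, B3LYP-D3(BJ)/def2-TZVP//B3LYP-D3(BJ)/def2-SVP moves the barrier, counted from the reactant at its lowest located minimum, by no more than 0.4 kcal/mol, in electronic energy in the gas phase: the two values count as about the same. The next comparison brings in a different functional: with B3LYP-D3(BJ)/def2-SVP as the reference, ωB97X-D/def2-TZVP//B3LYP-D3(BJ)/def2-SVP gives a barrier, counted from the reactant at its lowest located minimum, that is 2.2 kcal/mol higher, in electronic energy in the gas phase.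

Solvent comes last, with two continuum treatments for each of two solvents. At B3LYP-D3(BJ)/def2-SVP, in electronic energy, a conductor-like polarizable continuum model of acetonitrile in place of the gas phase moves the barrier, counted from the reactant at its lowest located minimum, by 0.1 kcal/mol: the two values count as about the same, and at B3LYP-D3(BJ)/def2-SVP, in electronic energy, the SMD (solvation model based on density) continuum model of acetonitrile in place of the gas phase moves the barrier, counted from the reactant at its lowest located minimum, by 0.2 kcal/mol: the two values count as about the same. For the other solvent, at B3LYP-D3(BJ)/def2-SVP, in electronic energy, a conductor-like polarizable continuum model of toluene in place of the gas phase moves the barrier, counted from the reactant at its lowest located minimum, by 0.1 kcal/mol: the two values count as about the same, and at B3LYP-D3(BJ)/def2-SVP, in electronic energy, the SMD (solvation model based on density) continuum model of toluene in place of the gas phase moves the barrier, counted from the reactant at its lowest located minimum, by 0.2 kcal/mol: the two values count as about the same.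

And where does the step lead? The closure ends with a reaction energy of -24.1 kcal/mol between the minima at the two ends of the path, in electronic energy at B3LYP-D3(BJ)/def2-SVP in the gas phase. The ring product stands at a reaction energy of -26.6 kcal/mol between the minima at the two ends of the path, in electronic energy at ωB97M-V/def2-TZVP//B3LYP-D3(BJ)/def2-SVP in the gas phase.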